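Which groups sit on or next to the reacting atoms of `CN1[CH2:8][CH:1]=[C:7](C(F)(F)F)[CH2:4]1>>Cn1[cH:8][cH:1][c:7](C(F)(F)F)[cH:4]1.[H][H]`? C8 and C4 are both ring methylene carbons, and each is bonded to the ring nitrogen, which carries a methyl group. C8 bears H8 and a second hydrogen. C4 bears H4 and a second hydrogen.

What lies beyond these two carbons? The other ring neighbour of C8 is C1, which bears one hydrogen. The other ring neighbour of C4 is C7, which bears the trifluoromethyl group and no hydrogen. The two carbons that give up a hydrogen therefore differ as drawn: C4 stands next to the carbon with the trifluoromethyl group, and C8 next to a carbon with a hydrogen alone.

What are the molecules on each side? The reactant `CN1[CH2:8][CH:1]=[C:7](C(F)(F)F)[CH2:4]1` is a five-membered ring of four carbons and one nitrogen, with one double bond, between C1 and C7. On the right stand `Cn1[cH:8][cH:1][c:7](C(F)(F)F)[cH:4]1`, the same ring of five atoms with its two groups in the same places, and dihydrogen, `[H][H]`. In that ring C8, C1 and C4 each bear one hydrogen.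

As drawn, from left to right, this step is a loss of dihydrogen from a five-membered ring (a 1,4-elimination across the ring).

Which bonds form and which break? One bond forms: H8-H4, a new bond between the hydrogen from C8 and the hydrogen from C4. Two bonds break: H8-C8 breaks and C4-H4 breaks. The carbon frame of the ring answers in the same step. C8-C1 rises to a double bond, C7-C4 rises to a double bond, and C1-C7 drops to a single bond. The methyl group, the trifluoromethyl group and the bonds to the ring nitrogen stay in place as drawn.

A path runs from the saddle point of this step down to both ends. How far have H8-H4, H8-C8 and C4-H4 come at that saddle point, and where does this step stand among its like?

A bond's progress is the share made of its change in Wiberg bond order from end to end of the path; the energies, electronic, in the gas phase, at B3LYP-D3(BJ)/def2-SVP, count from the minimum at the reactant end of the path. 45.8 kcal/mol up to the saddle point, +1.6 kcal/mol from end to end of the path. At the saddle point H8-H4 measures 1.11 Å (bond order 0.39), H8-C8 measures 1.51 Å (bond order 0.47) and C4-H4 measures 1.49 Å (bond order 0.49).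

On the mean the three forming and breaking bonds have come 45% of their way at the saddle point; the 128 steps of its class computed alike show a median of 47%, eight of ten between 45% and 55%: this step lies at the lower edge of that span, within a point of its end. Cut in two at their median reaction energy, +10.1 kcal/mol, these steps part so: the less uphill half has its saddle points at a median of 45%, the other half at 48%: in this class the bonds have come less far at the saddle points of the less uphill steps; this step is of the less uphill half. From class to class: of the 87 classes computed alike, the third whose median reaction energies are the most downhill (-107.9 kcal/mol to -31.5 kcal/mol) has its classes' saddle points at a median of 27%, the middle third 39%, the third at the uphill end (-9.5 kcal/mol to +39.7 kcal/mol) 51%; this step's class, at +10.1 kcal/mol, is of the last third; for related steps textbooks know this direction, the more downhill the earlier the saddle point, as the Hammond postulate. Eight of ten or more of the steps of this step's class keep within 8 points of its median; allow for as much on a next step of the class; less far the less uphill that next step is.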